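In `[CH3:3][CH3:9].C=N[N:6]=[CH2:4]>>[CH2:3]=[CH2:9].C=N[NH:6][CH3:4]`, the bonds to make are H3-C4 and H9-N6, and the bonds to break are C3-H3 and C9-H9. The steps of one class all share one pattern of changing bonds between the same elements; in this step a carbon-hydrogen bond forms, a hydrogen-nitrogen bond forms, two carbon-hydrogen bonds break, a carbon-carbon single bond becomes a double bond and a carbon-nitrogen double bond becomes a single bond; the members are steps that start from two molecules, taken from a public data set and computed anew. The sorting looks at the changing bonds and at which of them share an atom, at nothing beyond in the molecules; the members hold up to 9 non-hydrogen atoms. One partner is plain ethane, `[CH3:3][CH3:9]`: carbons C3 and C9 joined by a single bond, three hydrogens on each, with H3 one of those on C3 and H9 one of those on C9. The other partner, `C=N[N:6]=[CH2:4]`, is an open chain of four heavy atoms, two nitrogens flanked by two methylene ends. N6 has a double bond to the methylene end C4 and a single bond to the unlabelled nitrogen, and that nitrogen has a double bond to the second methylene end. C4 carries two hydrogens, N6 carries none. Nothing but hydrogen sits on any carbon here, and neither partner has a formal charge. At the saddle point the reacting atoms form a ring of six atoms, running H3, C3, C9, H9, N6, C4. C9-C3 rises to a double bond: the product `[CH2:3]=[CH2:9]` is ethene, with two hydrogens on each of C3 and C9. C4-N6 drops to a single bond in `C=N[NH:6][CH3:4]`: C4 is now a methyl carbon with the former H3 among its three hydrogens, and N6 now bears the former H9. On geometries from B3LYP-D3(BJ)/def2-SVP throughout: electronic energies in the gas phase, with barriers from the separated molecules. This step's barrier reads 51.9 kcal/mol at M06-2X/def2-TZVP and 53.5 kcal/mol at ωB97M-V/def2-TZVP, a move by +1.6 kcal/mol. Of its class 54 steps are computed alike: for them that move has a median of +1.1 kcal/mol, and eight of ten lie between +0.3 kcal/mol and +1.8 kcal/mol: this step lies inside that span. The barrier at M06-2X/def2-TZVP with the class's median added came within 0.8 kcal/mol of the barrier at ωB97M-V/def2-TZVP in eight of ten or more of these steps: allow for as much on a next step of the class. Two distances for this step: 1.6 kcal/mol between its barriers at M06-2X/def2-TZVP and at ωB97M-V/def2-TZVP as they stand, 0.5 kcal/mol once the median is added (53.0 kcal/mol): the latter is within the allowance. This step is one of the 54 steps counted.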